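The reactant `C[S@:8](=[O:1])[CH2:3]/[CH:9]=[CH:6]/c1cccnc1` is a sulfoxide. Its sulfur, S8, carries a methyl group and the oxygen O1 and is joined to the methylene carbon C3, and the drawing fixes the configuration at this sulfur. C3 is attached to C9, which carries one hydrogen and is doubly bonded to C6. C6 carries one hydrogen and a pyridine ring, joined through the ring carbon two bonds from the ring nitrogen. C3 and the pyridine ring stand trans across the double bond. In the step, the new bond C6-O1 forms at the far end of the three-carbon chain, and C3-S8 breaks at its near end. C9-C3 rises to a double bond, while C6-C9 and S8-O1 each drop to a single bond. At the transition state, the atoms O1, S8, C3, C9 and C6 form a ring of five atoms. The product `C[S:8][O:1][C@H:6](c1cccnc1)[CH:9]=[CH2:3]` is a sulfenate ester, in which C6, now a stereocentre, bears O1 and a vinyl group that ends in the methylene carbon C3.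

As drawn, this reaction is a [2,3]-sigmatropic rearrangement of an allylic sulfoxide or selenoxide (the Mislow-Evans type); a card (a summary in numbers, counted over reactions of one class) of that class is counted over 32 such reactions that we have computed ourselves; all of them start from an allyl methyl sulfoxide with a group on the middle carbon or an (E) group on the far end carbon of the allyl part, or a sulfoxide with an unsubstituted allyl group and a carbon group other than methyl on sulfur; each holds 11 to 15 non-hydrogen atoms in all. Electronic energies throughout, at ωB97M-V/def2-TZVP//B3LYP-D3(BJ)/def2-SVP in the gas phase; barriers are measured from the minimum at the reactant end of the path. The card's barriers: median 24.4 kcal/mol; eight in ten from 23.0 kcal/mol to 26.3 kcal/mol. Estimating each member by the median of all the others gives a mean absolute error of 1.3 kcal/mol, and 81% of the members come out within two kcal/mol. The card's estimate for this reaction, made without it, comes to 24.3 kcal/mol. This reaction's calculated barrier is 25.1 kcal/mol. The range of eight in ten of the card's barriers has this one inside it. At 0.8 kcal/mol too low, the estimate's miss is smaller than the card's mean error of 1.3 kcal/mol. At the saddle point, in eight of ten of the card's reactions C6-O1 measures between 2.03 Å and 2.13 Å; the card's estimate is 2.06 Å, the calculated length 2.05 Å; in eight of ten of the card's reactions C3-S8 measures between 2.44 Å and 2.61 Å; the card's estimate is 2.48 Å, the calculated length 2.61 Å.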